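The forecaster could see the drawn structures, the list of bonds that change, the method and the medium. It could see no energy, no optimised length and no bond order. The starting molecule is `C#CC(C)C(=C)C(C)C`, with its reacting atoms labelled in `C=[C:9]([CH:4](C)[C:3]#[CH:5])[CH:7](C)C`. C9 is an alkene carbon that carries two groups. One is C4, which bears a methyl group and the terminal alkyne made of C3 and C5. The other is C7, which bears two methyl groups and H7.

What has to happen can be read off the drawings. C7-H7 breaks, C5-H7 forms, and C9-C4 breaks, so the molecule falls into two fragments, `[CH2:5]=[C:3]=[CH:4]C` and `C=[C:9]=[C:7](C)C`. Each of them is an allene. The atoms H7, C7, C9, C4, C3 and C5 are the reacting atoms, and they form a ring of six at the transition state.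

How high would the barrier be? The forecaster reasoned that turning an alkyne into an allene costs energy, and it reasoned that making a second allene from the alkene would not pay this back. It expected a hydrogen transfer through such a ring to be costly in itself. The forecaster thought that the alkyne terminus would be a poor place to receive a hydrogen, since a linear carbon would have to bend. The methyl groups on C7 and on C4 were expected to ease the step somewhat.

Where would the transition state lie? The forecaster argued that an energy-consuming step should have a late transition state. It expected C9-C4 to be stretched a good way by then, and it expected H7 to be already close to C5.

The geometry comes before the energy. At the start of the path the optimised structure has C9-C4 at 1.54 Å at the reactant end of the path and C7-H7 at 1.11 Å. The carbon-carbon bond that must go is found with C9-C4 at 2.08 Å at the transition state. For this distance, the forecast of 2.12 Å for C9-C4 came out 0.04 Å too long, which counts as a hit.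

The next question is where the hydrogen stands between its two carbons. The saddle point has C5-H7 at 1.21 Å, while the path ends with C5-H7 at 1.10 Å at the product end of the path. The blind forecast of 1.42 Å for C5-H7 at the transition state came out 0.21 Å too long. On the two sides of the hydrogen, C7-H7 at the transition state, 1.60 Å, is longer than C5-H7, 1.21 Å.

How far have the bonds changed at that point? A convention is needed here: the charges are IAO charges and the bond orders are of Wiberg's kind, in the IAO basis, at B3LYP-D3(BJ)/def2-SVP. For the new bond to hydrogen, C5-H7 has covered 69% of the way to its product bond order at the transition state, and for the old one, C7-H7 has covered 71% of the way to its product bond order. For the cleaving carbon-carbon bond, C9-C4 has covered 55% of the way to its product bond order. Over all of them, the three forming and breaking bonds have made 65% of their change in bond order on average. The flanking bonds of the ring show a C7-C9 bond order of 1.43, a C4-C3 bond order of 1.48 and a C5-C3 bond order of 2.19. As to the position along the path, the blind forecast that the transition state would be late holds: this is a late transition state.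

What remains is the energy. Its convention is this: the level is ωB97M-V/def2-TZVP//B3LYP-D3(BJ)/def2-SVP in the gas phase and the energies are given in electronic energy, unless something else is named; a barrier is counted from the minimum at the reactant end of the path. Between the two ends the calculation finds a reaction energy of 25.4 kcal/mol in electronic energy between the minima at the two ends of the path at ωB97M-V/def2-TZVP//B3LYP-D3(BJ)/def2-SVP in the gas phase. The climb to the saddle point is a barrier in electronic energy above the minimum at the reactant end of the path at ωB97M-V/def2-TZVP//B3LYP-D3(BJ)/def2-SVP in the gas phase that comes to 68.9 kcal/mol. Against this number, the blind forecast of 46.0 kcal/mol for the barrier in electronic energy above the minimum at the reactant end of the path at ωB97M-V/def2-TZVP//B3LYP-D3(BJ)/def2-SVP in the gas phase came out 22.9 kcal/mol too low.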